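`CC(=O)O[C:7]1=[CH:5][CH2:3][CH2:4]1`

The bonds to look at are C3-C4, C3-C5, C5-C7 and C7-C4, all of them in the carbon skeleton of `CC(=O)O[C:7]1=[CH:5][CH2:3][CH2:4]1>>CC(=O)O[C:7]([CH:5]=[CH2:3])=[CH2:4]`. The step drawn here, read from left to right, is an electrocyclic ring opening of a cyclobutene.

Start with the molecule on the left. It is a cyclobutenyl acetate: a four-membered carbon ring carrying an acetate ester on one of its two alkene carbons. Going round the ring, C7 is double-bonded to C5, C5 is joined to C3, C3 is joined to C4, and C4 closes back onto C7. C7 has no hydrogen; its three neighbours are C5, C4 and the ester oxygen. C5 bears one hydrogen, and C3 and C4 are methylene carbons with two hydrogens each. The ester group hangs on C7 through that oxygen. Its carbonyl and its methyl group are not part of the ring, and none of its bonds changes in this step.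

Now the changes a chemist has to draw. C3-C4, the ring single bond between the two methylene carbons, breaks, and it is the one bond that breaks in the step. C5-C7 drops to a single bond. C3-C5 rises to a double bond. C7-C4 rises to a double bond. The product is an open-chain diene: C3 and C4 are now its two methylene ends, C5 keeps its one hydrogen, and C7 still bears the ester oxygen.

B3LYP-D3(BJ)/def2-SVP, gas phase, for energies, geometries and harmonic frequencies alike; in this class one molecule passes through the saddle point, and both barriers count from the reactant at its lowest located minimum. Added here is the change in zero-point energy, the energy that a molecule's vibrations keep even at absolute zero. The barrier goes from 36.1 kcal/mol in electronic energy to 34.1 kcal/mol with zero-point energy: by -2.0 kcal/mol. Four in five of 208 counted reactions of the class show a correction from -2.1 kcal/mol to -1.6 kcal/mol, median -1.8 kcal/mol. What to try on a further reaction of the class: take off 1.8 kcal/mol, allow a margin of 0.3 kcal/mol; at least four cases in five stayed inside that. Here: 34.3 kcal/mol with the median correction, 34.1 kcal/mol by the calculation: 0.2 kcal/mol apart, inside the margin.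

How often such an estimate holds was counted on some computed cases of the class; for further cases it may hold less often.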